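`CC[C:9]#[N+:8][CH2-:4].O=[N+]([O-])[C:3]1=[CH:6]CCC1>>CC[C:9]1=[N:8][CH2:4][C@H:6]2CCC[C@@:3]12[N+](=O)[O-]`

`CC[C:9]#[N+:8][CH2-:4].FC(F)(F)[C:3]1=[CH:6]CCC1>>CC[C:9]1=[N:8][CH2:4][C@H:6]2CCC[C@@:3]12C(F)(F)F`

The pair shown is made of two reactions of a single class: each time, from left to right as drawn, a 1,3-dipolar cycloaddition of a nitrile ylide to an alkene.

A single group separates the two reactions: the substituent on C3 is a nitro group in the nitro member and a trifluoromethyl group in the trifluoromethyl member. On the left-hand side of each reaction stand two molecules: the same nitrile ylide and a five-membered carbon ring with the double bond C3-C6. In the ylide a methylene end, C4, is bound to N8, and N8 carries a triple bond to C9, which bears an ethyl group; N8 has a positive formal charge and C4 a negative one. On the right-hand side stands one bicyclic molecule. Two bonds are new there, C9-C3 and C4-C6, and they close a new five-membered ring of C3, C9, N8, C4 and C6, fused to the carbon ring along C3-C6. No bond breaks as drawn: C3-C6 drops to a single bond, the carbon-nitrogen triple bond appears as a double bond, and the formal charges on N8 and C4 are gone. The changed group is bound directly to C3 on both sides, an atom whose bonds change. On the right-hand side C3 is bound to the group, C9, C6 and a ring methylene, and C4 lies two bonds from C3, through C6.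

What is compared throughout is the electronic reaction energy at B3LYP-D3(BJ)/def2-SVP; a reaction energy is, for both members, the difference between the separate, relaxed molecules of the two sides, left-hand side subtracted from right-hand side; reaction energies are ranked with their signs, the more negative being the lower, and not ranked at 1.0 kcal/mol or less apart; the same structures, those optimised in the gas phase, are used in both media.

In the gas phase, -74.2 kcal/mol is computed as the reaction energy of the nitro member, -74.8 kcal/mol as that of the trifluoromethyl member: too close to call, the difference being 0.6 kcal/mol.

The nitro member's reaction energy in a conductor-like polarizable continuum model of acetonitrile amounts to -72.4 kcal/mol, the trifluoromethyl member's to -74.0 kcal/mol; the difference comes to 1.6 kcal/mol, and the lower value belongs to the trifluoromethyl member.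

The difference, the trifluoromethyl member's reaction energy less the nitro member's, is itself a reaction energy: that of a formal exchange, the trifluoromethyl member's reaction run forwards and the nitro member's run backwards.

The nitro member's reaction energy shifts by +1.8 kcal/mol between the gas phase and the conductor-like model of acetonitrile; the trifluoromethyl member's shifts by +0.8 kcal/mol; the difference between the two changes by 1.0 kcal/mol, from -0.6 kcal/mol to -1.6 kcal/mol.

Within the class (328 counted pairs from 315 reactions), one reaction energy shifts by 0.5 kcal/mol and a pair's difference by 0.4 kcal/mol (median sizes); in eight pairs out of ten the difference changes by 0.7 kcal/mol at most; ranking is possible in the gas phase for 225 pairs: in the conductor-like model of acetonitrile the ranking comes out the same in 216, opposite in none, too close to call in 9; the pairs counted for the class include this pair.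

For one more pair from the class, estimate the difference in the conductor-like model of acetonitrile by the one in the gas phase; eight times out of ten the two lie within 0.7 kcal/mol; the lower member stays the lower in 216 of 225 pairs that can be ranked; for a single reaction energy the median shift is 0.5 kcal/mol: above a difference's 0.4 kcal/mol, yet under twice that; the 0.7 kcal/mol reflects how the differences scatter, not how accurate the continuum model is.

Carried over unchanged, this pair's difference would be off by 1.0 kcal/mol, outside the 0.7 kcal/mol allowed; no ranking can be given in the gas phase; in the conductor-like model of acetonitrile the trifluoromethyl member is the lower.

How often such an estimate holds was counted on some computed cases of the class; for further cases it may hold less often.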